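Two bonds have to be made in `C[CH:7]=[N+:2]=[N-:1].C/[CH:5]=[CH:4]/C1CCCC1>>C[C@@H:7]1[N:2]=[N:1][C@H:5](C)[C@H:4]1C1CCCC1`: C7-C4 and N1-C5 are the new bonds. No bond has to break outright. C4-C5 drops to a single bond, and C7-N2 drops to a single bond. N2-N1 is drawn double on both sides.

The step drawn here, read from left to right, is a 1,3-dipolar cycloaddition of a diazo compound to an alkene.

On the left, C7 carries a methyl group and a hydrogen and is joined to N2, which carries the formal positive charge; N1, at the terminus, carries the formal negative charge. In the alkene, C5 carries a methyl group and C4 carries the cyclopentyl ring. The new bond C7-C4 joins the diazo carbon to the alkene carbon that bears the ring, and the new bond N1-C5 joins the terminal nitrogen to the alkene carbon that bears the methyl group. On the right the formal charges are gone, and C7, N2, N1, C5 and C4 make up a ring of five atoms.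

Energies now enter the account. The setting, unless another is named: electronic energy, B3LYP-D3(BJ)/def2-SVP, the gas phase, with a barrier measured from the complex of the two partners. Bond orders are Wiberg bond orders in the IAO basis.

Where, then, does the transition state lie in the stretch of the path in which the bonds change? 37% of the stretch of the path in which the bonds change lies before the transition state. The atoms to watch there are C7 and C4, and N1 and C5. The point at 37% of the stretch of the path in which the bonds change has an electronic energy at B3LYP-D3(BJ)/def2-SVP in the gas phase of 17.4 kcal/mol above the complex of the two partners, with 2.25 Å for C7-C4 (bond order 0.34), 2.31 Å for N1-C5 (0.28).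

How high is the barrier at that point? The calculation finds a 17.4 kcal/mol barrier at B3LYP-D3(BJ)/def2-SVP in the gas phase, in electronic energy, above the complex of the two partners. Beside it stands a 19.7 kcal/mol barrier at ωB97M-V/def2-TZVP//B3LYP-D3(BJ)/def2-SVP in the gas phase, in electronic energy, above the complex of the two partners.

How far have the two forming bonds come at the transition state? At the transition state the two forming bonds stand, on average, at 32% of their change in bond order; under 40% counts as early and over 60% as late, so it is early; the per cent of the stretch measures something else, the place on the way. Along the path the bonds change in one stage.

What stands at C7 and C4, and at N1 and C5, further on? The point at 74% of the stretch of the path in which the bonds change has an electronic energy at B3LYP-D3(BJ)/def2-SVP in the gas phase of 2.3 kcal/mol below the complex of the two partners, with 1.80 Å for C7-C4 (bond order 0.83), 1.94 Å for N1-C5 (0.71). The point at 74% of that stretch is not the path's end: its energy stands 28.2 kcal/mol above the minimum at the product end of the path. For the whole step the calculation gives a -30.5 kcal/mol reaction energy at B3LYP-D3(BJ)/def2-SVP in the gas phase, in electronic energy, between the minima at the two ends of the path. With the geometries unchanged, a better level, ωB97M-V/def2-TZVP, gives this step a reaction energy of -38.4 kcal/mol.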